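Let us begin with what the forecaster could see, and what it could not. It had the structures on the board, the bonds that change, the level and the medium; it had no number from the calculation, no length, no energy, no bond order. We stand where it stood, with a marker and a drawing.

We put the step on the board: `FC(F)(F)C(F)(F)[C@@H]1C[C@@H:3]2[CH:6]=[N:9][C@H:5]1[N:2]=[N:8]2>>FC(F)(F)C(F)(F)[C@@H]1C[CH:3]=[CH:6][N:9]=[CH:5]1.[N:8]#[N:2]`.

The step drawn here, read from left to right, is a retro-Diels-Alder loss of dinitrogen from the bridged adduct of an azine and an alkene or allene.

Let us read the left-hand side slowly. C3 and C5 are the two bridgeheads of a bicycle, and three bridges of two atoms each join them. One bridge is N8 and N2, joined by a double bond. A second is C6 and N9, also joined by a double bond, with C6 on C3 and N9 on C5. The third is a methylene group on C3 and a ring carbon on C5, and that ring carbon carries the pentafluoroethyl group.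

On the right stand dinitrogen and a six-membered ring. Two bonds must break, C3-N8 and N2-C5, and that sets N8 and N2 free as a molecule of dinitrogen. The ring that remains keeps C3, C6, N9 and C5. In the drawing C3-C6 rises to a double bond, N9-C6 drops to a single bond, C5-N9 rises to a double bond and N8-N2 rises to a triple bond.

From these structures alone, what should one say? The forecaster reasoned that the release of dinitrogen would supply a large driving force. It reasoned that the step should therefore be strongly exothermic. The forecaster guessed a single figure for the barrier from that driving force. The forecaster reasoned that a strongly exothermic step should have an early transition state. It expected C3-N8 and N2-C5 to be stretched only partway at that point, and it guessed one length for each of them.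

Now we turn to the calculation, and we fix our terms. The setting, unless another is named: electronic energy, ωB97M-V/def2-TZVP//B3LYP-D3(BJ)/def2-SVP, the gas phase, with a barrier measured from the minimum at the reactant end of the path.

For the step as a whole we have a -36.1 kcal/mol reaction energy between the minima at the two ends of the path, in electronic energy at ωB97M-V/def2-TZVP//B3LYP-D3(BJ)/def2-SVP in the gas phase. Then comes the question of the climb. The calculation gives a barrier that comes to 10.3 kcal/mol above the minimum at the reactant end of the path, in electronic energy at ωB97M-V/def2-TZVP//B3LYP-D3(BJ)/def2-SVP in the gas phase. The blind forecast of 17.0 kcal/mol for the barrier in electronic energy above the minimum at the reactant end of the path at ωB97M-V/def2-TZVP//B3LYP-D3(BJ)/def2-SVP in the gas phase lies 6.7 kcal/mol over the calculated value.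

Next we go to the geometry and look at each breaking bond. The reactant has C3-N8 at 1.52 Å at the reactant end of the path, and the transition state has C3-N8 at 1.85 Å at the transition state. The forecast of 2.05 Å for C3-N8 is 0.20 Å longer than the calculated value.

At the C5 bridgehead the reactant has N2-C5 at 1.52 Å at the reactant end of the path, and the transition state has N2-C5 at 1.80 Å at the transition state. The forecast of 2.08 Å for N2-C5 is 0.28 Å longer than the calculated value. Set side by side, C3-N8 at the transition state, 1.85 Å, is longer than N2-C5, 1.80 Å.

We want a second measure for these two bonds. By bond order is meant the Wiberg bond order in the IAO basis, by charge the IAO charge, at B3LYP-D3(BJ)/def2-SVP. The bond order of C3-N8 at the transition state, 0.57, and that of N2-C5, 0.59, are about the same. Measured from one end of the path to the other, C3-N8 has made 39% of its change in bond order at the transition state, and N2-C5 has made 36% of its change in bond order. On average the two breaking bonds stand at 38% of their change in bond order, and the calculation adds a synchronicity of 0.97 at the transition state. C3-N8 and N2-C5 are about equally far along at the transition state.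

What of the atoms that stay bonded? The departing nitrogen pair carries a bond order of 2.34 for N8-N2 at the transition state. In the ring that remains the same structure has a bond order of 1.25 for C3-C6, a bond order of 1.28 for C5-N9 and a bond order of 1.58 for N9-C6.

Now we step back from the single point. Along the path the bonds change in one stage. That leaves the position of the transition state: the blind forecast that the transition state would be early holds: the transition state is early.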